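`O[CH:7]=[O:3].O=[CH:9][OH:5]`

What the forecaster had in front of it was a drawing: the structures, the bonds that change, the level and the medium. Numbers from any calculation, lengths and energies alike, lay out of its sight. The drawing shows two molecules of one and the same structure: partner A is `O=CO`, which bears H9, O5, H5 and C9, and partner B is `O=CO`, which bears O3 and C7. The only atoms that change partners are the two hydrogens, H9 and H5. C7-H9 and O3-H5 form, and H9-C9 and O5-H5 break. C9-O5 rises to a double bond, and C7-O3 drops to a single bond. Partner A ends as carbon dioxide, and partner B ends as a single carbon with two hydroxyl groups. No carbon-carbon bond forms, and no carbon-oxygen bond breaks anywhere in the step. The reacting atoms close a ring of six atoms at the transition state.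

The forecaster reasoned that partner A would act as the reducing agent. It reasoned that H9 would leave as a hydride-like hydrogen and that H5 would leave as a proton. The forecaster judged the shift of H9 between the two carbons to be the hard part that would govern the barrier. It reasoned that a hydroxyl group on C7 would make that carbon a poorer electrophile than an aldehyde carbon. The forecaster guessed a figure for the barrier from this argument alone. The forecaster pictured H9 roughly midway between C9 and C7 and somewhat closer to C9. It guessed a length for C7-H9 from that. The forecaster expected H5 to sit near the midpoint of the two oxygens. It expected O5-H5 to be stretched and still unbroken, and it guessed a length for that bond too. The forecaster reasoned that the high cost of moving H9 would keep the transition state central.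

Now to the computed structure. The optimised saddle point has a single imaginary frequency of 1126i cm-1, and the path runs in one stage. H9 starts on C9, with H9-C9 measuring 1.12 Å at the reactant end of the path; next comes H9-C9 measuring 1.30 Å at the transition state. H9 ends up on C7 with C7-H9 measuring 1.11 Å at the product end of the path, and the saddle point has C7-H9 measuring 1.48 Å at the transition state. The forecast of 1.40 Å for C7-H9 is 0.08 Å shorter than the calculated value and counts as a hit. At O3, the saddle point has O3-H5 measuring 1.11 Å, and next comes O3-H5 measuring 0.97 Å at the product end of the path. On the oxygen side, H5 starts on O5 with O5-H5 measuring 0.98 Å at the reactant end of the path, and the saddle point has O5-H5 measuring 1.32 Å at the transition state. The forecast of 1.20 Å for O5-H5 is 0.12 Å shorter than the calculated value.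

The lengths now give way to another yardstick: by bond order is meant the Wiberg bond order in the IAO basis, at B3LYP-D3(BJ)/def2-SVP. The two carbons share H9 with a C7-H9 bond order of 0.37 at the transition state and an H9-C9 bond order of 0.53. The two oxygens share H5 with an O3-H5 bond order of 0.53 and an O5-H5 bond order of 0.33. The two carbon-oxygen bonds that change order come with a C9-O5 bond order of 1.46 and a C7-O3 bond order of 1.27. C7-H9 has made 39% of its change in bond order, and H9-C9 has made 40% of its change in bond order. O3-H5 has made 56% of its change in bond order, and O5-H5 has made 58% of its change in bond order. Looking across the ring, at the transition state, O3-H5 is further along than C7-H9, and at the transition state, O5-H5 is further along than H9-C9. On average the four forming and breaking bonds stand at 48% of their change in bond order at the transition state, with a synchronicity of 0.88 at the transition state. The blind forecast that the transition state would be central holds: the saddle point is central.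

What does the step cost? Barriers are counted from the complex of the two partners; unless something else is named they are given in electronic energy, in the gas phase, at ωB97M-V/def2-TZVP//B3LYP-D3(BJ)/def2-SVP. The step as a whole carries a reaction energy in electronic energy between the minima at the two ends of the path at ωB97M-V/def2-TZVP//B3LYP-D3(BJ)/def2-SVP in the gas phase that comes to -2.8 kcal/mol. As for the frontier orbitals of the pair, the gap from the HOMO of partner A to the LUMO of partner B at B3LYP-D3(BJ)/def2-SVP, 7.8 eV, and the gap from the HOMO of partner B to the LUMO of partner A at B3LYP-D3(BJ)/def2-SVP, 7.9 eV, are about the same. Getting each molecule into shape is part of the bill: the electronic distortion energy of partner B at B3LYP-D3(BJ)/def2-SVP in the gas phase, 16.2 kcal/mol, is smaller than that of partner A, 61.2 kcal/mol. That leaves the height of the climb itself: with the saddle point and the minima on both sides kept as optimised at B3LYP-D3(BJ)/def2-SVP, the barrier in electronic energy above the complex of the two partners in the gas phase comes to 35.7 kcal/mol at B3LYP-D3(BJ)/def2-SVP, 41.2 kcal/mol at M06-2X/def2-TZVP and 42.7 kcal/mol at ωB97M-V/def2-TZVP. The blind forecast of 36.0 kcal/mol for the barrier in electronic energy above the complex of the two partners at ωB97M-V/def2-TZVP//B3LYP-D3(BJ)/def2-SVP in the gas phase lies 6.7 kcal/mol under the calculated value.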